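`[Au+:1]<-1(<-[P:3](C2CCCCC2)(C2CCCCC2)C2CCCCC2)<-[C:5](#[C:4]1c1cn([C@H]2CS[C@@H](COC(OCC)=O)O2)c(=O)nc1[NH2:2])C`

I begin with what the step leaves alone. The pyrimidinone ring keeps its carbonyl group. The five-membered oxathiolane ring, with its sulfur and oxygen, stays on the ring nitrogen of the pyrimidinone. The side arm on that oxathiolane still ends in an ethyl carbonate. The methyl group stays on C5.

Now I look at the step itself.

`[Au+:1]<-1(<-[P:3](C2CCCCC2)(C2CCCCC2)C2CCCCC2)<-[C:5](#[C:4]1c1cn([C@H]2CS[C@@H](COC(OCC)=O)O2)c(=O)nc1[NH2:2])C>>[Au:1](<-[P:3](C1CCCCC1)(C1CCCCC1)C1CCCCC1)[C:4]1c2cn(c(=O)nc2[NH2+:2][C:5]=1C)[C@H]1CS[C@H](O1)COC(=O)OCC`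

The step is the attack of an ortho heteroatom on an aryl alkyne bound to gold. The heteroatom here is the amino nitrogen N2. It sits on the pyrimidinone carbon next to the one that carries the alkyne, C4 and C5. At the start Au1 holds tricyclohexylphosphine. Gold also holds C4 and C5 side-on. The structures and energies stem from the neural network potential OrbMol v2. The complex bears a single positive charge overall, with no counterion. As drawn, C5-N2 forms while Au1-C5 breaks.

I read the end of the drawing. A new five-membered ring holds N2, C5, C4 and the two pyrimidinone carbons between them. Gold sits on C4 alone. N2 carries two hydrogens and the charge. C4 and C5 are joined by a double bond, where the start has a triple bond.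

The drawing leaves me questions. How far apart are C5 and N2 at the saddle? How far has gold left C5 by then? Does gold already hold C4 firmly there? How much of the alkyne survives at that point? Does the line through phosphorus and gold stay straight? What does the whole step cost?

I take the atoms in turn, starting with the new ring. C5-N2 is 2.20 Å in the transition state and 1.53 Å after the step. Before the step Au1-C5 is 2.27 Å, at the transition state 2.87 Å, after the step 3.10 Å. I turn to the carbon that ends up with the gold. Au1-C4 reads 2.11 Å in the transition state, against 2.34 Å before the step and 2.07 Å after the step. C4-C5 passes from 1.23 Å through 1.27 Å at the saddle point to 1.34 Å. Before the step the angle Au1-C4-C5 is 71°, at the transition state 114°, after the step 130°. The angle P3-Au1-C4 is 173° at the saddle and 174° after the step.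

The energies remain. OrbMol v2 was fitted to ωB97M-V/def2-TZVPD, and a small network taught at that level on similar steps corrected the electronic energies. Zero-point energy is left out of the electronic energies. Numbers mean gas-phase electronic energy, counted from the starting minimum. I read a barrier that comes to 23.7 kcal/mol for this step. One starting conformer stands behind the barrier. One question is left: where does the new ring end up on this scale? Counted from the start, the final form is 7.3 kcal/mol higher.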